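`C/[C:4](=[N:6]/[C-:7]=[NH2+:2])[NH:3][NH:1]C`

The bonds that change in this rearrangement, apart from C7-N2, lie in a ring of five atoms: N1, N3, C4, N6 and C7. In the reactant `C/[C:4](=[N:6]/[C-:7]=[NH2+:2])[NH:3][NH:1]C` four of the ring's links are already present. N1, which carries a methyl group and a hydrogen, is bonded to N3; N3 is bonded to C4, the carbon with the methyl group; C4 is drawn with a double bond to N6; and N6 is bonded to C7. C7 bears the formal negative charge and is drawn with a double bond to N2, the positively charged amino nitrogen that stands outside the ring. The fifth link, between N1 and C7, is absent in the reactant.

In the product `[H]/[N:3]=[C:4](C)/[N:6]=[C:7](\[NH:1]C)[NH2:2]` the methylamino nitrogen has moved from one end of the chain to the other. N1-C7 forms, and N1-N3 breaks. The formal charges are gone, N3 is left with one hydrogen and a drawn double bond to C4, C4-N6 and C7-N2 drop to single bonds, N6-C7 rises to a double bond, and C7 now carries both N1 and N2. The whole change reads `C/[C:4](=[N:6]/[C-:7]=[NH2+:2])[NH:3][NH:1]C>>[H]/[N:3]=[C:4](C)/[N:6]=[C:7](\[NH:1]C)[NH2:2]`.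

The drawn structures leave several things open. Do the two bonds at N1 change in one stage or in two? Which of them has come further at a given point of the path? Where on the path does the transition state lie, and how high is it?

Two conventions are needed for what comes next. For the bonds, the bond orders are of Wiberg's kind, in the IAO basis. For the energies, unless something else is named, an energy here is an electronic energy at B3LYP-D3(BJ)/def2-SVP in the gas phase, and a barrier is counted from the minimum at the reactant end of the path.

On the number of stages the calculation gives a plain result: along the path the bonds change in one stage. The path can then be followed from the reactant end, with attention on N1, the atom that both bonds share. The thing to look at near the middle of the stretch is how N1 stands between its old partner N3 and its new partner C7, and the calculation gives that at 51% of the stretch of the path in which the bonds change the electronic energy at B3LYP-D3(BJ)/def2-SVP in the gas phase is 21.9 kcal/mol above the minimum at the reactant end of the path, with N1-C7 at 1.65 Å (bond order 0.69), N1-N3 at 1.45 Å (0.98).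

The next matter is the top of the profile. According to the calculation, the transition state lies at 69% of the stretch of the path in which the bonds change. The climb to it comes out as a 27.3 kcal/mol barrier in electronic energy above the minimum at the reactant end of the path at B3LYP-D3(BJ)/def2-SVP in the gas phase. A second treatment on the same geometries gives a 26.2 kcal/mol barrier in electronic energy above the minimum at the reactant end of the path at ωB97M-V/def2-TZVP//B3LYP-D3(BJ)/def2-SVP in the gas phase.

Beyond the top, the same two distances at N1 are what to watch toward the product end. The calculation finds that at 96% of the stretch of the path in which the bonds change the electronic energy at B3LYP-D3(BJ)/def2-SVP in the gas phase is 5.4 kcal/mol above the minimum at the reactant end of the path, with N1-C7 at 1.38 Å (bond order 1.27), N1-N3 at 1.98 Å (0.22).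

There remains the question of sequence between the two bonds at N1, and here the calculation gives that along the path N1-N3 lags behind N1-C7.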